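Look at the drawing before you think about energies. Begin with the isopropyl case, `FC(F)[CH2:5][OH:8].CC(C)/[CH:3]=[N:1]/C>>FC(F)[CH:5]=[O:8].CC(C)[CH2:3][NH:1]C`. One molecule is `[OH:8][CH2:5]C(F)F`, with a difluoromethyl group on C5, the carbon that carries O8. The other is the imine `C/[N:1]=[CH:3]/C(C)C`, with an isopropyl group on C3 and a methyl group on N1. Which bonds must change? Two bonds form, H5-C3 and H8-N1, and two break, H5-C5 and O8-H8. C5-O8 rises to a double bond and C3-N1 drops to a single bond.

What differs in the second reaction? The isopropyl group gives way to a 3-cyanophenyl group, in `C/[N:1]=[CH:3]/c1cccc(C#N)c1`. The group sits directly on C3, and C3 gains a bond to the former H5.

What would you expect from the structures alone? The forecaster reasoned that H5 would travel largely as a hydride. It expected negative charge to build on the imine fragment, and it thought that the electron-poor aryl ring would spread that charge and make C3 a better hydride acceptor. The forecaster argued that the isopropyl group would donate electron density to C3 and offer no way to spread the charge. It also thought that the branching would stand in the way of the approaching alcohol. The forecaster concluded that the 3-cyanophenyl member should have the lower barrier, and it guessed a definite size for the gap.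

Energies are given in electronic energy at ωB97M-V/def2-TZVP//B3LYP-D3(BJ)/def2-SVP in the gas phase and a barrier is counted from the separated molecules, unless something else is named. The blind forecast that the 3-cyanophenyl member would have the lower barrier does not hold: the barrier in electronic energy above the separated molecules at ωB97M-V/def2-TZVP//B3LYP-D3(BJ)/def2-SVP in the gas phase for the isopropyl member, 27.1 kcal/mol, is lower than that for the 3-cyanophenyl member, 30.4 kcal/mol. The size of the gap: the blind forecast of 3.0 kcal/mol for the gap by which the 3-cyanophenyl member would lie below the other, both barriers taken in electronic energy above the separated molecules at ωB97M-V/def2-TZVP//B3LYP-D3(BJ)/def2-SVP in the gas phase, came out 6.3 kcal/mol too large. In the calculation, the barrier in electronic energy above the separated molecules at ωB97M-V/def2-TZVP//B3LYP-D3(BJ)/def2-SVP in the gas phase of the isopropyl member lies 3.3 kcal/mol below that of the 3-cyanophenyl member.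

What do the two transition states look like? Bond orders are Wiberg bond orders in the IAO basis, at B3LYP-D3(BJ)/def2-SVP. The transition state is central in both members. Take H5-C3 to begin with, the bond that forms on the atom carrying the change. The two members are about the same in the share of its change in bond order that H5-C3 has made and the synchronicity, all at the transition state.

Now turn to H8, the hydrogen passing between O8 and N1. The share of its change in bond order that H8-N1 has made at the transition state of the 3-cyanophenyl member, 78%, is larger than that at the transition state of the isopropyl member, 72%, and the share of its change in bond order that O8-H8 has made at the transition state of the 3-cyanophenyl member, 80%, is larger than that at the transition state of the isopropyl member, 74%.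

And H5, on the carbon it leaves? H5-C5 has covered 36% of the way to its product bond order at the transition state of the isopropyl member, and H5-C5 has covered 41% of the way to its product bond order at the transition state of the 3-cyanophenyl member.

How do the bonds of each member stand against one another? At the transition state of the isopropyl member, H5-C5 is less advanced than O8-H8, and at the transition state of the 3-cyanophenyl member, O8-H8 is further along than H5-C5. Compare the two bonds at H8 as well: O8-H8 and H8-N1 are about equally far along at the transition state of the isopropyl member, and at the transition state of the 3-cyanophenyl member, O8-H8 and H8-N1 are about equally far along. Now all four bonds as a set: on average the four forming and breaking bonds stand at 54% of their change in bond order at the transition state of the isopropyl member, and on average the four forming and breaking bonds stand at 59% of their change in bond order at the transition state of the 3-cyanophenyl member.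

Where does the step end? The reaction energy in electronic energy between the separate, relaxed molecules of the two sides at ωB97M-V/def2-TZVP//B3LYP-D3(BJ)/def2-SVP in the gas phase for the isopropyl member, 4.7 kcal/mol, is lower than that for the 3-cyanophenyl member, 5.8 kcal/mol.

One last pair of barriers, for you to set beside the earlier pair: the barrier in electronic energy above the separated molecules at B3LYP-D3(BJ)/def2-SVP in the gas phase for the 3-cyanophenyl member, 19.2 kcal/mol, is higher than that for the isopropyl member, 16.2 kcal/mol.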